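Exam question: trace the step `C[N-:5][N+:3]#[C:1]C(F)(F)F.C1CC([CH:6]=[CH2:8])C1>>C[N:5]1[N:3]=[C:1](C(F)(F)F)[CH2:8][C@H:6]1C1CCC1` along its path and state the height of its barrier.

On the left, N5 carries a methyl group and a formal negative charge, and it is bonded to N3, which carries the formal positive charge. N3 is joined by a triple bond to C1, and C1 bears the trifluoromethyl group. The second reactant is an alkene with two different ends: C6 bears one hydrogen and a carbon ring as substituent, and C8 is a methylene end. That substituent ring has four carbon atoms. On the right, the methyl group still stands on N5, the trifluoromethyl group on C1 and the substituent ring on C6, and C6 keeps its hydrogen. The product holds a new ring of five atoms. Going round it, one meets N5, N3, C1, C8 and C6, and C6 is bonded back to N5. Two bonds form, C1-C8 and N5-C6. C8-C6, drawn double on the left, drops to a single bond. C1-N3 is drawn triple on the left and double on the right. The formal charges on N5 and N3 are gone on the right. C6 is drawn with a defined configuration in the product.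

As drawn, from left to right, this step is a 1,3-dipolar cycloaddition of a nitrile imine to an alkene.

From here on, energies are given in electronic energy at B3LYP-D3(BJ)/def2-SVP in the gas phase and a barrier is counted from the complex of the two partners, unless something else is named. Throughout, by bond order is meant the Wiberg bond order in the IAO basis, by charge the IAO charge.

For the atom pairs C1 with C8 and N5 with C6, 1% into the stretch of the path in which the bonds change, the electronic energy at B3LYP-D3(BJ)/def2-SVP in the gas phase stands at 5.1 kcal/mol above the complex of the two partners; C1-C8 is 2.68 Å long (bond order 0.06), N5-C6 is 2.83 Å long (0.04).

Where on the path does the transition state lie? The transition state comes at 26% of the stretch of the path in which the bonds change. How high does the path climb there? The calculation gives a barrier of 7.4 kcal/mol in electronic energy above the complex of the two partners at B3LYP-D3(BJ)/def2-SVP in the gas phase. Beside it stands a barrier of 9.6 kcal/mol in electronic energy above the complex of the two partners at ωB97M-V/def2-TZVP//B3LYP-D3(BJ)/def2-SVP in the gas phase. Is this transition state early or late? Early or late is judged here by the bond orders: on average the two forming bonds have come 19% of their way at the transition state (early under 40%, late over 60%), which makes it early; the place on the way, in per cent of the stretch, is a second measure. Along the path the bonds change in one stage.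

The same two bonds, C1-C8 and N5-C6, are the ones to read again. 98% into the stretch of the path in which the bonds change, the electronic energy at B3LYP-D3(BJ)/def2-SVP in the gas phase stands at 43.4 kcal/mol below the complex of the two partners; C1-C8 is 1.52 Å long (bond order 0.98), N5-C6 is 1.67 Å long (0.86). The path goes on beyond the point at 98% of that stretch: the energy there is still 21.4 kcal/mol above the minimum at the product end of the path. In the calculation the step has a -64.8 kcal/mol reaction energy in electronic energy between the minima at the two ends of the path at B3LYP-D3(BJ)/def2-SVP in the gas phase.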